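`CC(=O)[CH:1]=[N+:2]=[N-:5].CC(C)[C:7]#[CH:8]>>CC(=O)[C@@H:1]1[N:2]=[N:5][CH:8]=[C:7]1C(C)C`

`COC(=O)[CH:1]=[N+:2]=[N-:5].CC(C)[C:7]#[CH:8]>>COC(=O)[C@@H:1]1[N:2]=[N:5][CH:8]=[C:7]1C(C)C`

Taken from left to right as drawn, the one reaction is a 1,3-dipolar cycloaddition of a diazo compound to an alkyne and so is the other.

Both reactions start from the same alkyne, with an isopropyl group on C7 and a hydrogen on C8, and from a diazo compound whose carbon C1 carries one hydrogen and a carbonyl group, with the chain C1, N2, N5. Each left-hand side is two separate molecules. Each right-hand side is one molecule built on a ring of five atoms: C1, N2, N5, C8 and C7. The right-hand side has two bonds that the left-hand side lacks: C1-C7 and N5-C8 are new. C1-N2 drops to a single bond. C7-C8, a triple bond on the left, is a double bond on the right. The formal plus charge on N2 and the formal minus charge on N5 are gone. The one group changed is the one on C1, the acetyl group in the acetyl member and the methoxycarbonyl group in the methoxycarbonyl member. On both sides its carbonyl carbon is bonded directly to C1, an atom whose bonds change. The actual difference lies one atom beyond that carbonyl carbon: a methyl group in the acetyl member, a methoxy group in the methoxycarbonyl member.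

Two reaction energies within 1.0 kcal/mol of each other are too close to call; otherwise the more negative one is named as the lower; the same structures, those optimised in the gas phase, are used in both media; both reaction energies are defined alike: the difference between the separate, relaxed molecules of the two sides, with the left-hand side subtracted; the level B3LYP-D3(BJ)/def2-SVP and electronic energy are common to the four reaction energies. The acetyl member has a reaction energy of -48.1 kcal/mol in the gas phase, the methoxycarbonyl member one of -46.4 kcal/mol; the two differ by 1.7 kcal/mol, with the acetyl member the lower. In a conductor-like polarizable continuum model of toluene the acetyl member shows a reaction energy of -47.7 kcal/mol, the methoxycarbonyl member one of -46.9 kcal/mol, 0.8 kcal/mol from each other: no lower member is named. The difference, the methoxycarbonyl member's reaction energy less the acetyl member's, is what a formal exchange would cost or give: the methoxycarbonyl member's reaction forwards together with the acetyl member's backwards. Between the gas phase and the conductor-like model of toluene the shifts in reaction energy are +0.4 kcal/mol for the acetyl member, -0.5 kcal/mol for the methoxycarbonyl member; the difference between the two changes by 0.9 kcal/mol, from +1.7 kcal/mol to +0.8 kcal/mol. For this class the count runs over 329 pairs, which draw on 315 reactions: a pair's difference changes by a median of 0.3 kcal/mol, against 0.5 kcal/mol for a reaction energy alone, both as sizes; in eight pairs out of ten the change is 0.8 kcal/mol or less; for the 261 pairs that can be ranked in the gas phase, the ranking in the conductor-like model of toluene is the same in 241, reversed in none and too close to call in 20; this pair was itself counted. In the case of one more pair from this class, estimate the difference in the conductor-like model of toluene by the one in the gas phase; eight times out of ten the two lie within 0.8 kcal/mol; the lower member stays the lower in 241 of 261 pairs that can be ranked; single reaction energies are shifted more, but less than twice as much: 0.5 kcal/mol against 0.3 kcal/mol in the median; whether the continuum model is right in itself, these counts do not say. The rule, applied to this pair, misses by 0.9 kcal/mol, outside the 0.8 kcal/mol allowed; and a ranking is possible in the gas phase (the acetyl member lower) but not in the conductor-like model of toluene.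

How often such an estimate holds was counted on some computed cases of the class; for further cases it may hold less often.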